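The bonds at stake are labelled in the reaction as drawn, `C[C@@H:8]1[O:9][O:1][O:3][C@H:2]1C>>C[CH:8]=[O:9].C/[CH:2]=[O+:3]\[O-:1]`: C2-C8 and O1-O9 break, while C2-O3 and O9-C8 each rise to a double bond. The step drawn here, read from left to right, is a cycloreversion of a primary ozonide to a carbonyl oxide and a carbonyl compound.

The reactant is one neutral molecule, a five-membered ring of two carbons and three oxygens. Going round it from C8, the ring runs through O9, O1, O3 and C2 and back to C8, and the three oxygens form an unbroken chain between the two carbons. C2 and C8 are directly bonded to each other. Each carries one methyl group and one hydrogen, and each is drawn as a stereocentre. The ring oxygen on C2 is O3, and the one on C8 is O9. O1 is the central oxygen of the chain, with O9 and O3 as its neighbours.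

C2-C8 and O1-O9 lie across the ring from each other and share no atom. Cutting both divides the ring into a two-atom piece, C8 and O9, and a three-atom piece, C2, O3 and O1. The two-atom piece is acetaldehyde, `C[CH:8]=[O:9]`: C8 keeps its methyl group and its hydrogen, and O9, which had two neighbours in the ring, becomes a terminal carbonyl oxygen. The three-atom piece is the carbonyl oxide, `C/[CH:2]=[O+:3]\[O-:1]`: C2 keeps its methyl group and its hydrogen, O3 stays between C2 and O1 and bears a formal positive charge, and O1, once the centre of the chain, becomes terminal and bears a formal negative charge. These two formal charges cancel within the carbonyl oxide, and acetaldehyde is uncharged, as the reactant is. Nothing new is joined: every bond in the products links atoms that were already bonded in the ring.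

The two ring carbons bear the same groups, and the two oxygen-oxygen links of the ring are alike in constitution. The drawn step cuts the link between O1 and O9 and leaves O1 attached to O3. Of the three oxygens, O3 and O1 go with C2, and O9 goes with C8. Both methyl groups sit next to the reacting atoms and stay attached there. Between these two ends lies the saddle point, and the question for it is how far C2-C8 and O1-O9 have come there.

Energies are electronic, at B3LYP-D3(BJ)/def2-SVP in the gas phase, counted from the minimum at the reactant end of the path; how far a bond has come means the share made of its change in Wiberg bond order between the path's two ends. The step has a barrier of 16.6 kcal/mol and a reaction energy of -12.3 kcal/mol. The saddle point in numbers: C2-C8 1.87 Å (bond order 0.53) and O1-O9 2.08 Å (bond order 0.36). On the mean the two breaking bonds have come 53% of their way at the saddle point; the 32 steps of its class computed alike show a median of 54%, eight of ten between 53% and 58%: this step lies at the lower edge of that span. Cut in two at their median reaction energy, -10.1 kcal/mol, these steps part so: the more downhill half has its saddle points at a median of 54%, the other half at 56%: in this class the bonds have come less far at the saddle points of the more downhill steps; this step is of the more downhill half. Three classes computed alike, in the order of their median reaction energies, each with that median and with the median of how far the bonds have come at its saddle points: 273 steps of the kind a 1,3-dipolar cycloaddition of a nitrile imine to an alkene: -56.0 kcal/mol, 23%; this step's own class, 32 steps: -10.1 kcal/mol, 54%; 143 steps of the kind a [2+2] cycloreversion of a beta-lactone to a ketene and a carbonyl compound: +25.4 kcal/mol, 62%. In 0 of every 100 steps of this step's class the bond that stands in C2-C8's place is further along at the saddle point than the one in O1-O9's, in 91 the other way round; in 9 the two are level or no call can be made; in this step O1-O9 is the further along.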